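`c1coc([Se:4]c2ncco2)n1.C[C:8](=[O:2])[O:3][OH:9]`

Notes on the selenium step, for when I come back to this. Start with the selenium side. Se4 bears two oxazole rings and nothing else, and each ring is bonded to Se4 through the carbon that stands between the ring oxygen and the ring nitrogen. Each of these rings has five atoms. The other partner is the peracid. C8 carries a methyl group, a doubly bonded O2 and a singly bonded O3. O3 is bonded on to O9, and O9 carries H9, which makes O9 the outer oxygen of the chain.

The whole step as drawn: `c1coc([Se:4]c2ncco2)n1.C[C:8](=[O:2])[O:3][OH:9]>>c1coc([Se:4](c2ncco2)=[O:9])n1.C[C:8]([OH:2])=[O:3]`

As drawn, from left to right, this step is an oxidation of a selenide to the selenoxide by a peracid.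

Reading the two sides against each other, Se4-O9 forms and H9-O2 forms, while O9-H9 breaks and O9-O3 breaks. So two bonds form and two break, and H9 ends up on O2. C8-O2 drops to a single bond and O3-C8 rises to a double bond. On the right Se4 holds both rings and has gained O9, and the methyl group stays on C8. Neither ring changes as drawn.

Two conventions to keep in mind for everything below. The bond orders are of Wiberg's kind, in the IAO basis. Unless something else is named, barriers are counted from the complex of the two partners and given in electronic energy, in the gas phase, at B3LYP-D3(BJ)/def2-SVP.

Now along the path. The atoms to watch are Se4 and O9, and next to them O3, H9 and O2. In the calculation, at 1% of the stretch of the path in which the bonds change, the electronic energy at B3LYP-D3(BJ)/def2-SVP in the gas phase is 9.5 kcal/mol above the complex of the two partners, with Se4-O9 at 2.61 Å (bond order 0.06), H9-O2 at 1.75 Å (0.10), O9-H9 at 0.99 Å (0.75), O9-O3 at 1.45 Å (0.92).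

Where does the transition state lie? The transition state comes at 51% of the stretch of the path in which the bonds change. Here the step has a barrier that comes to 19.6 kcal/mol above the complex of the two partners, in electronic energy at B3LYP-D3(BJ)/def2-SVP in the gas phase. Beside it stands a barrier that comes to 27.9 kcal/mol above the complex of the two partners, in electronic energy at ωB97M-V/def2-TZVP//B3LYP-D3(BJ)/def2-SVP in the gas phase. And is that early or late? Early or late is judged here by the bond orders: on average the four forming and breaking bonds have come 32% of their way at the transition state (early under 40%, late over 60%), which makes it early; the place on the way, in per cent of the stretch, is a second measure.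

Next, the timing of the four bonds. Do they change together or one after the other? Along the path O9-O3 changes before O9-H9, and along the path H9-O2 lags behind Se4-O9. Where along the stretch does each bond reach the middle of its change? O9-O3 reaches half of its change at 48% of the stretch of the path in which the bonds change, and Se4-O9 reaches half of its change at 60% of that stretch. For the two bonds at H9, H9-O2 reaches half of its change at 83% of that stretch, and O9-H9 reaches half of its change at 84% of that stretch. Along the path H9-O2 and O9-H9 change together. The path runs in one stage.

The atoms to look at now are H9 and O2, the pair of the new bond. Then, on the computed path, at 73% of the stretch of the path in which the bonds change, the electronic energy at B3LYP-D3(BJ)/def2-SVP in the gas phase is 17.1 kcal/mol above the complex of the two partners, with Se4-O9 at 1.94 Å (bond order 0.73), H9-O2 at 1.49 Å (0.25), O9-H9 at 1.07 Å (0.61), O9-O3 at 2.11 Å (0.23).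

The point at 73% of that stretch is not the path's end: its energy stands 42.7 kcal/mol above the minimum at the product end of the path. The step has a -25.6 kcal/mol reaction energy between the minima at the two ends of the path, in electronic energy at B3LYP-D3(BJ)/def2-SVP in the gas phase.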